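Start with what the forecaster had on the bench: the two structures, the bonds that change, the method and the medium. It saw the drawing and had no number from the calculation. The step as drawn is `CC(=O)/[CH:3]=[N+:2](\C)[CH2-:8].C/[CH:9]=[CH:6]/C=O>>CC(=O)[C@H:3]1[N:2](C)[CH2:8][C@H:9](C)[C@H:6]1C=O`. As drawn, from left to right, this step is a 1,3-dipolar cycloaddition of an azomethine ylide to an alkene. Partner A is `[CH2-:8]/[N+:2](C)=[CH:3]/C(C)=O`, which bears N2, C3 and C8, and partner B is `C/[CH:9]=[CH:6]/C=O`, which bears C6 and C9.

Reading the drawing, N2 carries a methyl group and stands between C3 and C8. C3 bears the acetyl group, while C8 is a bare methylene carrying the formal negative charge. In partner B, C6 bears the formyl group and C9 bears a methyl group. Two bonds form, C3-C6 and C8-C9, and C6-C9 and N2-C3 each drop to a single bond. The product is a five-membered ring holding one nitrogen.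

The forecaster reasoned that the bare methylene C8 would be the most nucleophilic site of partner A. It reasoned that C9 would be the natural target, as the electrophilic end of the conjugated aldehyde. The forecaster expected the acetyl group to deactivate C3 as a nucleophile. C6 was thought to be the less electrophilic of the two alkene carbons. From this one would expect C8-C9 to be clearly shorter than C3-C6 at the transition state. Ring formation from a nucleophilic ylide and a good acceptor was thought to be strongly exothermic, so the forecaster expected an early transition state. The acetyl group should also take some nucleophilicity away from the ylide, and the methyl group on C9 should add some cost to the bond making at that carbon. The forecaster concluded that a real barrier should remain, counted from the complex of the two partners.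

Now to the calculation, which locates the transition state with a single imaginary frequency of 251i cm-1. At the acetyl end, the optimised structure has a C3-C6 distance of 2.74 Å at the transition state. The forecast of 2.60 Å for C3-C6 was 0.14 Å too short, which counts as a hit. At the methylene end, the same structure has a C8-C9 distance of 2.27 Å. The forecast of 2.15 Å for C8-C9 was 0.12 Å too short, which counts as a hit. For scale, the closed ring carries a C3-C6 distance of 1.60 Å at the product end of the path and a C8-C9 distance of 1.56 Å.

How far have the new bonds come? Here bond orders are Wiberg bond orders in the IAO basis and charges are IAO charges, at B3LYP-D3(BJ)/def2-SVP. The two new contacts stand at a C3-C6 bond order of 0.13 at the transition state and a C8-C9 bond order of 0.31. C3-C6 has made 12% of its change in bond order, and C8-C9 has made 29% of its change in bond order. The two forming bonds have made 20% of their change in bond order on average. The blind forecast that the transition state would be early holds: the transition state is early.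

The motion along the path comes next. The path runs in one stage, and along the path C8-C9 changes before C3-C6. C8-C9 makes up 88% of the stretching of the two forming bonds in the imaginary mode. The structure also has a synchronicity of 0.60 at the transition state.

A chemist would then look at the electrons. Turning to the frontier orbitals, the gap from the HOMO of partner A to the LUMO of partner B at B3LYP-D3(BJ)/def2-SVP, 3.6 eV, is smaller than the gap from the HOMO of partner B to the LUMO of partner A at B3LYP-D3(BJ)/def2-SVP, 5.4 eV. Across the two molecules, partner A has given up 0.19 e of charge at the transition state, and partner B has taken up 0.19 e of charge at the transition state.

That leaves the energies. For these, unless something else is named, barriers are counted from the complex of the two partners and given in electronic energy, in the gas phase, at M06-2X/def2-TZVP//B3LYP-D3(BJ)/def2-SVP. Bending the two molecules into shape has a price, and the electronic distortion energy of partner A at B3LYP-D3(BJ)/def2-SVP in the gas phase, 6.0 kcal/mol, and that of partner B, 5.8 kcal/mol, are about the same. Against that price stands an electronic interaction energy of -17.3 kcal/mol between the two distorted partners at the transition state at B3LYP-D3(BJ)/def2-SVP in the gas phase. For the step as a whole, the calculation finds a reaction energy of -38.8 kcal/mol at M06-2X/def2-TZVP//B3LYP-D3(BJ)/def2-SVP in the gas phase, in electronic energy, between the minima at the two ends of the path. The climb itself comes out as a 4.8 kcal/mol barrier at M06-2X/def2-TZVP//B3LYP-D3(BJ)/def2-SVP in the gas phase, in electronic energy, above the complex of the two partners. The blind forecast of 9.5 kcal/mol for the barrier in electronic energy above the complex of the two partners at M06-2X/def2-TZVP//B3LYP-D3(BJ)/def2-SVP in the gas phase was 4.7 kcal/mol too high.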